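To the forecaster, the first thought on seeing the structures was of two hydrogens exchanged between two nitrogen functions held on one backbone. The reaction is `CC(O)(C[N:1]=[CH2:9])[NH:5][CH3:4]>>CC(O)(C[NH:1][CH3:9])[N:5]=[CH2:4]`, from `[CH2:9]=[N:1]CC(C)(O)[NH:5][CH3:4]` to `[CH2:4]=[N:5]C(C)(O)C[NH:1][CH3:9]`. As drawn, the reactant has a double bond between N1 and C9, while N5 carries H5 and the methyl carbon C4, which bears H4. In the product N1 carries the former H5 and C9 bears the former H4, and the double bond stands between N5 and C4. Between the two drawings N1-H5 forms and C9-H4 forms, N5-H5 breaks and C4-H4 breaks. The reacting atoms C9, N1, H5, N5, C4 and H4 make a ring of six atoms at the transition state.

The forecaster pictured H5 as a proton handed from one nitrogen to the other and H4 as a hydride handed from one carbon to the other. It reasoned that a ring of six would be geometrically comfortable, but that stretching a bond from carbon to hydrogen and reorganising charge should still cost energy. The forecaster expected a barrier above that of a simple proton shift and below that of a lone hydride transfer. The forecaster judged the exchange to be close to thermoneutral, since the same two functions would stand on both sides. With so small a driving force the transition state should be central, in the forecaster's view. H5 was expected to sit about equally distant from the two nitrogens, and the forming bond to N1 was guessed to be slightly longer than the breaking bond to N5.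

Now the geometry of the saddle point. The calculation gives lengths of 1.61 Å for C9-H4 and 1.12 Å for N1-H5 and 1.26 Å for C4-H4 and 1.52 Å for N5-H5 at the transition state. For what follows, the bond orders are of Wiberg's kind, in the IAO basis and the charges are IAO charges, at B3LYP-D3(BJ)/def2-SVP on the data set's geometries. On the two bonds to H5: N1-H5 has made 71% of its change in bond order at the transition state, and N5-H5 has made 73% of its change in bond order. On the two bonds to H4: C9-H4 has made 32% of its change in bond order, and C4-H4 has made 33% of its change in bond order. Over all four, the four forming and breaking bonds have made 52% of their change in bond order on average. The two hydrogens carry, by the calculation, a charge of 0.25 e on H5 and a charge of 0.07 e on H4.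

The next question is how high the saddle point stands. A convention is needed for that: unless something else is named, an energy here is an electronic energy at B3LYP-D3/TZVP in the gas phase, and a barrier is counted from the reactant as the data set optimised it on its own. The energies are the RGD1 data set's own, at B3LYP-D3/TZVP; the set assigned the saddle point to this reaction with a trained classifier and reports no path followed from it at a DFT level; bond orders and charges are ours, at B3LYP-D3(BJ)/def2-SVP on the data set's geometries. The calculation gives a barrier of 56.1 kcal/mol in electronic energy at B3LYP-D3/TZVP in the gas phase (above the reactant as the data set optimised it on its own). Between the two sides it gives a reaction energy of -1.2 kcal/mol in electronic energy at B3LYP-D3/TZVP in the gas phase (between the molecules of the two sides, each as the data set optimised it on its own). For the back reaction it gives a reverse barrier of 57.3 kcal/mol in electronic energy at B3LYP-D3/TZVP in the gas phase (above the product as the data set optimised it on its own).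

The verdicts can then be taken item by item. On the height: the blind forecast of 33.0 kcal/mol for the barrier in electronic energy at B3LYP-D3/TZVP in the gas phase (above the reactant as the data set optimised it on its own) came out 23.1 kcal/mol too low. On the position of the saddle point: the blind forecast that the transition state would be central holds: the saddle point is central. On the forming bond to H5: the blind forecast of 1.30 Å for N1-H5 at the transition state came out 0.18 Å too long. On the breaking bond to H5: the forecast of 1.25 Å for N5-H5 came out 0.27 Å too short.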